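Same two starting structures on both paths: the sulfonyl azide `CS(=O)(=O)[N:8]=[N+:9]=[N-:7]` and the bromoalkyne `C[C:6]#[C:4]Br`. What differs is how their ends pair up. In the azide, N8 carries the sulfonyl group, N9 is the central nitrogen and N7 is the terminal one. In the alkyne, C4 carries the bromine and C6 carries the methyl group. Each path joins the two nitrogen ends of the azide to the two alkyne carbons, one nitrogen to each carbon, and N9 takes no new bond to carbon on either path.

The bromo-bearing carbon at substituted nitrogen path forms N8-C4 and N7-C6: `CS(=O)(=O)[N:8]=[N+:9]=[N-:7].C[C:6]#[C:4]Br>>CS(=O)(=O)[n:8]1[n:9][n:7][c:6](C)[c:4]1Br`. The bromo-bearing carbon at terminal nitrogen path forms N8-C6 and N7-C4: `CS(=O)(=O)[N:8]=[N+:9]=[N-:7].C[C:6]#[C:4]Br>>CS(=O)(=O)[n:8]1[n:9][n:7][c:4](Br)[c:6]1C`. The kinds of bond are identical, nitrogen to carbon twice over, and only the partners swap. Both products hold a five-membered ring with three nitrogens and two carbons. Drawn side by side, they differ in one thing: the ring carbon bonded to the sulfonyl-bearing nitrogen holds the bromine in the product of the first path and the methyl group in the product of the second.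

Open questions for later me. How far have the two new bonds come at each transition state? Within a pair, has one bond come further than the other? How high is each barrier? Which path has the lower one? And once that stands, what tells the two transition states apart: progress, balance between the bonds, charges on the four reacting atoms?

Bookkeeping for what comes next: the charges are IAO charges and the bond orders are of Wiberg's kind, in the IAO basis, at B3LYP-D3(BJ)/def2-SVP. Take the path that forms N8-C4 and N7-C6 and go to its saddle point, where the two forming bonds have made 22% of their change in bond order on average at the transition state of the bromo-bearing carbon at substituted nitrogen path. Within the pair, at the transition state of the bromo-bearing carbon at substituted nitrogen path, N7-C6 and N8-C4 are about equally far along. Then the path that forms N8-C6 and N7-C4, where the two forming bonds have made 21% of their change in bond order on average at the transition state of the bromo-bearing carbon at terminal nitrogen path. Within that pair, N7-C4 and N8-C6 are about equally far along at the transition state of the bromo-bearing carbon at terminal nitrogen path. Where do the two saddle points stand between starting structures and products? The transition state is early in both paths.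

Now the heights. Here the level is ωB97M-V/def2-TZVP//B3LYP-D3(BJ)/def2-SVP in the gas phase, energies are told in electronic energy and a barrier is measured from the separated molecules, save where something else is named. Setting the two barriers side by side, going from the bromo-bearing carbon at terminal nitrogen path to the bromo-bearing carbon at substituted nitrogen path raises the barrier in electronic energy above the separated molecules at ωB97M-V/def2-TZVP//B3LYP-D3(BJ)/def2-SVP in the gas phase by 2.8 kcal/mol, from 21.2 kcal/mol to 24.0 kcal/mol. The verdict of the calculation: the bromo-bearing carbon at terminal nitrogen path is favoured over the bromo-bearing carbon at substituted nitrogen path, of the paths computed.

With the numbers standing, on to what tells the two transition states apart, one question at a time. Have the forming bonds got equally far on the two paths? The mean share of their change in bond order that the two forming bonds have made at the transition state of the bromo-bearing carbon at terminal nitrogen path, 21%, and that at the transition state of the bromo-bearing carbon at substituted nitrogen path, 22%, are about the same. How even is the progress of the two bonds within each pair? The synchronicity at the transition state of the bromo-bearing carbon at terminal nitrogen path, 0.89, is smaller than that at the transition state of the bromo-bearing carbon at substituted nitrogen path, 0.96.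

Now the four reacting atoms, beginning with the terminal nitrogen: the charge on N7 at the transition state of the bromo-bearing carbon at substituted nitrogen path, -0.12 e, is more negative than that at the transition state of the bromo-bearing carbon at terminal nitrogen path, -0.09 e. At the sulfonyl-bearing nitrogen N8, the calculation has a charge of -0.48 e on N8 at the transition state of the bromo-bearing carbon at terminal nitrogen path, beside a charge of -0.46 e on N8 at the transition state of the bromo-bearing carbon at substituted nitrogen path. On the bromine-bearing C4, the optimised structures have a charge of -0.21 e on C4 at the transition state of the bromo-bearing carbon at terminal nitrogen path, beside a charge of -0.17 e on C4 at the transition state of the bromo-bearing carbon at substituted nitrogen path. C6 shows a charge of 0.03 e on C6 at the transition state of the bromo-bearing carbon at terminal nitrogen path, beside a charge of -0.03 e on C6 at the transition state of the bromo-bearing carbon at substituted nitrogen path.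

And how do the two reaction energies stand? The reaction energy in electronic energy between the separate, relaxed molecules of the two sides at ωB97M-V/def2-TZVP//B3LYP-D3(BJ)/def2-SVP in the gas phase on the bromo-bearing carbon at substituted nitrogen path, -64.3 kcal/mol, is higher than that on the bromo-bearing carbon at terminal nitrogen path, -68.3 kcal/mol. One last pair of barriers for the notes: the barrier in electronic energy above the separated molecules at B3LYP-D3(BJ)/def2-SVP in the gas phase on the bromo-bearing carbon at substituted nitrogen path, 17.3 kcal/mol, is higher than that on the bromo-bearing carbon at terminal nitrogen path, 15.2 kcal/mol.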